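`C[S@@:8](=[N:4]S(=O)(=O)C1CC1)[C:1](C)(C)[CH3:7]`

On the board we need H7-N4 made, and H7-C7 and C1-S8 broken, in this step: `C[S@@:8](=[N:4]S(=O)(=O)C1CC1)[C:1](C)(C)[CH3:7]>>C[S:8][NH:4]S(=O)(=O)C1CC1.C[C:1](C)=[CH2:7]`. Let us read the left side slowly. S8 carries a methyl group and the tertiary carbon C1, and it is bonded to N4, which carries the sulfonyl group with its cyclopropane ring. C7 is one of the three methyl carbons on C1, and H7 is one of the hydrogens on C7. On the right side the former H7 stands on N4, C7-C1 rises to a double bond, and N4-S8 drops to a single bond.

The step drawn here, read from left to right, is a syn elimination of a sulfilimine over five centres, the nitrogen taking the beta hydrogen, giving an alkene and a sulfenamide.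

The geometries come from one level only: the saddle point and the minima on both sides were optimised at B3LYP-D3(BJ)/def2-SVP. Every other level we discuss is a single point on those same geometries. That leaves three questions for the board. How high is this saddle point at each level? How many kilocalories separate each single point from the geometry's own level, and in which direction? And what does the reaction energy come to at each level?

Unless something else is named, barriers are counted from the reactant at its lowest located minimum and given in electronic energy, in the gas phase, at B3LYP-D3(BJ)/def2-SVP. We take the shifts one functional after another, and within one functional one basis set after another, with the geometry's own level as our anchor.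

To begin, with B3LYP-D3(BJ)/def2-SVP as the reference, B3LYP/6-31G(d)//B3LYP-D3(BJ)/def2-SVP gives a barrier, counted from the reactant at its lowest located minimum, that is 2.1 kcal/mol higher, in electronic energy in the gas phase. Next along the list, with B3LYP-D3(BJ)/def2-SVP as the reference, M06-2X/6-311+G(d,p)//B3LYP-D3(BJ)/def2-SVP gives a barrier, counted from the reactant at its lowest located minimum, that is 7.4 kcal/mol higher, in electronic energy in the gas phase. Then, with B3LYP-D3(BJ)/def2-SVP as the reference, ωB97M-V/def2-TZVP//B3LYP-D3(BJ)/def2-SVP gives a barrier, counted from the reactant at its lowest located minimum, that is 13.0 kcal/mol higher, in electronic energy in the gas phase. For the pair of levels that shares a functional, with B3LYP-D3(BJ)/def2-SVP as the reference, ωB97X-D/6-311+G(d,p)//B3LYP-D3(BJ)/def2-SVP gives a barrier, counted from the reactant at its lowest located minimum, that is 6.9 kcal/mol higher, in electronic energy in the gas phase. With the other basis set of that pair, with B3LYP-D3(BJ)/def2-SVP as the reference, ωB97X-D/def2-TZVP//B3LYP-D3(BJ)/def2-SVP gives a barrier, counted from the reactant at its lowest located minimum, that is 12.0 kcal/mol higher, in electronic energy in the gas phase.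

With the shifts on the board, we write the barriers themselves in that same order of levels, and the anchor stands at the head of the row. On the geometries optimised at B3LYP-D3(BJ)/def2-SVP, the saddle point's and those of the minima on both sides, the barrier in electronic energy above the reactant at its lowest located minimum in the gas phase comes to 17.4 kcal/mol at B3LYP-D3(BJ)/def2-SVP, 19.5 kcal/mol at B3LYP/6-31G(d), 24.8 kcal/mol at M06-2X/6-311+G(d,p), 30.4 kcal/mol at ωB97M-V/def2-TZVP, 24.3 kcal/mol at ωB97X-D/6-311+G(d,p) and 29.4 kcal/mol at ωB97X-D/def2-TZVP.

Now the other end of the path, the two sides as separate molecules, taken in the same order. The anchor carries a -1.0 kcal/mol reaction energy between the separate, relaxed molecules of the two sides, in electronic energy at B3LYP-D3(BJ)/def2-SVP in the gas phase. Next on the row stands a -9.1 kcal/mol reaction energy between the separate, relaxed molecules of the two sides, in electronic energy at B3LYP/6-31G(d)//B3LYP-D3(BJ)/def2-SVP in the gas phase. Then comes a -1.8 kcal/mol reaction energy between the separate, relaxed molecules of the two sides, in electronic energy at M06-2X/6-311+G(d,p)//B3LYP-D3(BJ)/def2-SVP in the gas phase. The row continues with a 3.6 kcal/mol reaction energy between the separate, relaxed molecules of the two sides, in electronic energy at ωB97M-V/def2-TZVP//B3LYP-D3(BJ)/def2-SVP in the gas phase. Beside it we write a -2.7 kcal/mol reaction energy between the separate, relaxed molecules of the two sides, in electronic energy at ωB97X-D/6-311+G(d,p)//B3LYP-D3(BJ)/def2-SVP in the gas phase. The row closes with a 2.2 kcal/mol reaction energy between the separate, relaxed molecules of the two sides, in electronic energy at ωB97X-D/def2-TZVP//B3LYP-D3(BJ)/def2-SVP in the gas phase.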